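Let us put the bonds on the board. Two bonds have to form, each from an end nitrogen of the azide `N#CC[N:3]=[N+:5]=[N-:8]` to a ring carbon of `C[C:9]1=[CH:4]C1`. N3 is the nitrogen that carries the cyanomethyl group and N8 is the terminal one. The ring carbons on offer are C9, which bears the methyl group, and C4, which bears a hydrogen. On the other side of the ledger, N3-N5 drops to a single bond and C4-C9 drops to a single bond. The ring of three atoms stays in the product, and a second ring of five atoms, made of N3, N5, N8, C9 and C4, closes onto it.

Now the fork. The azide has two distinct ends and the ring double bond has two distinct carbons, so two pairings exist. On the methyl-bearing carbon at terminal nitrogen path, N3-C4 forms and N8-C9 forms, as in `N#CC[N:3]=[N+:5]=[N-:8].C[C:9]1=[CH:4]C1>>C[C@:9]12C[C@H:4]1[N:3](CC#N)[N:5]=[N:8]2`, and the product is `C[C@:9]12C[C@H:4]1[N:3](CC#N)[N:5]=[N:8]2`. On the methyl-bearing carbon at substituted nitrogen path, N3-C9 forms and N8-C4 forms, as in `N#CC[N:3]=[N+:5]=[N-:8].C[C:9]1=[CH:4]C1>>C[C@:9]12C[C@H:4]1[N:8]=[N:5][N:3]2CC#N`, and the product is `C[C@]12C[C@H]1N=NN2CC#N`.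

What do we want to know? How far have the two new bonds come at each transition state? How high is each barrier? And what, if anything, tells the two saddle points apart?

We take the methyl-bearing carbon at terminal nitrogen path to its transition state, where the reacting atoms form a ring of five atoms. For how far a bond has come, bond orders are Wiberg bond orders in the IAO basis, at B3LYP-D3(BJ)/def2-SVP. Here N3-C4 stands at 24% of its change in bond order at the transition state of the methyl-bearing carbon at terminal nitrogen path, and N8-C9 stands at 24% of its change in bond order.

Now we walk the methyl-bearing carbon at substituted nitrogen path to its transition state, again a ring of five atoms. In the calculation, N3-C9 stands at 22% of its change in bond order at the transition state of the methyl-bearing carbon at substituted nitrogen path, and N8-C4 stands at 26% of its change in bond order.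

Next come the heights. The level is ωB97M-V/def2-TZVP//B3LYP-D3(BJ)/def2-SVP in the gas phase and the energies are given in electronic energy, unless something else is named; a barrier is counted from the separated molecules. On the two barriers, the barrier in electronic energy above the separated molecules at ωB97M-V/def2-TZVP//B3LYP-D3(BJ)/def2-SVP in the gas phase on the methyl-bearing carbon at substituted nitrogen path, 14.0 kcal/mol, and that on the methyl-bearing carbon at terminal nitrogen path, 14.7 kcal/mol, are about the same. Written as a gap, the barrier in electronic energy above the separated molecules at ωB97M-V/def2-TZVP//B3LYP-D3(BJ)/def2-SVP in the gas phase of the methyl-bearing carbon at terminal nitrogen path and that of the methyl-bearing carbon at substituted nitrogen path lie 0.7 kcal/mol apart, which counts as about the same. For the verdict, the methyl-bearing carbon at substituted nitrogen path and the methyl-bearing carbon at terminal nitrogen path lie too close to name a winner.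

What tells the two saddle points apart? We start with the average progress of the new bonds: the mean share of their change in bond order that the two forming bonds have made at the transition state of the methyl-bearing carbon at substituted nitrogen path, 24%, and that at the transition state of the methyl-bearing carbon at terminal nitrogen path, 24%, are about the same. Where do the saddle points stand on the way from reactants to product? Here the transition state is early in both paths. How evenly do the two new bonds form? As computed, the synchronicity at the transition state of the methyl-bearing carbon at terminal nitrogen path, 0.99, is larger than that at the transition state of the methyl-bearing carbon at substituted nitrogen path, 0.91. Looking inside one of the two, at the transition state of the methyl-bearing carbon at terminal nitrogen path, N8-C9 and N3-C4 are about equally far along.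

And the products themselves? On the board we write that the reaction energy in electronic energy between the separate, relaxed molecules of the two sides at ωB97M-V/def2-TZVP//B3LYP-D3(BJ)/def2-SVP in the gas phase on the methyl-bearing carbon at substituted nitrogen path, -57.3 kcal/mol, and that on the methyl-bearing carbon at terminal nitrogen path, -57.4 kcal/mol, are about the same.

We finish the board with two further numbers. The calculation shows a barrier of 9.2 kcal/mol in electronic energy above the separated molecules at B3LYP-D3(BJ)/def2-SVP in the gas phase on the methyl-bearing carbon at terminal nitrogen path. Beside it stands a barrier of 8.2 kcal/mol in electronic energy above the separated molecules at B3LYP-D3(BJ)/def2-SVP in the gas phase on the methyl-bearing carbon at substituted nitrogen path.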